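`C[C:2](=[CH2:8])[CH:7]=[O:3].C1C[CH:4]=[CH:6]O1`

The ring of atoms in which the bonds change, six of them at the saddle point, consists of C8, C2, C7, O3, C6 and C4 in the step `C[C:2](=[CH2:8])[CH:7]=[O:3].C1C[CH:4]=[CH:6]O1>>C[C:2]1=[CH:7][O:3][C@H:6]2OCC[C@H:4]2[CH2:8]1`. Four of these atoms belong to `[CH2:8]=[C:2](C)[CH:7]=[O:3]`. Its terminal methylene carbon C8 is doubly bonded to C2, which carries the methyl group; C2 is singly bonded to the aldehyde carbon C7, and C7 is doubly bonded to the oxygen O3. That gives a chain of four atoms with two double bonds, and its ends are C8 and O3. The other two atoms belong to `[CH:4]1=[CH:6]OCC1`, a five-membered ring that holds one oxygen and one carbon-carbon double bond. That double bond joins C4 to C6; C6 carries the ring oxygen, and C4 carries a ring methylene group. Reading the product against these structures, C8-C4 forms and O3-C6 forms, so the chain is tied to the alkene carbons at both of its ends. In the same step, C8-C2 drops to a single bond, C7-O3 drops to a single bond, C4-C6 drops to a single bond and C2-C7 rises to a double bond. The methyl group on C2 stays outside the six atoms, as do the ring oxygen on C6 and the ring methylene group on C4. The product `C[C:2]1=[CH:7][O:3][C@H:6]2OCC[C@H:4]2[CH2:8]1` holds a new six-membered ring containing O3, and this ring shares C4 and C6 with the five-membered ring. C6 now bears two oxygens, and the double bond of the new ring joins C2 to C7. The saddle point is endo.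

No structure was relaxed in a solvent: each number there rests on single points at the gas-phase geometries and is set against the gas phase; energies are electronic, at B3LYP-D3(BJ)/def2-SVP, the barrier counted from the complex of the two partners; 0.5 kcal/mol or less counts as about the same. For this saddle point the calculation finds a barrier of 17.8 kcal/mol in the gas phase. In acetonitrile the conductor-like model lowers the barrier by 1.8 kcal/mol and SMD lowers it by 1.5 kcal/mol. In toluene the conductor-like model lowers the barrier by 0.9 kcal/mol and SMD lowers it by 0.5 kcal/mol: the second counts as about the same as in the gas phase. In the conductor-like model the barrier comes out 0.9 kcal/mol lower in acetonitrile than in toluene. Charges are IAO charges. The labelled atoms are, as drawn, C8, C2, C7 and O3 of the aldehyde partner and C4 and C6 of the ring partner: at them C8-C4 and O3-C6 form, C2-C7 rises to a double bond, and C8-C2, C7-O3 and C4-C6 each drop to a single bond. At the transition state the labelled atoms bear about as much charge, signs aside, as at the reactant end of the path. Of every 100 steps computed alike whose labelled atoms bear about as much charge, signs aside, at the transition state, acetonitrile in the conductor-like model lowers the barrier in 55, leaves it about the same in 33 and raises it in 12: this step is one of the 55 with the lower barrier; in SMD acetonitrile lowers this step's barrier.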